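The trifluoromethoxy member is `CC[C:7]#[N+:1][CH2-:2].C[C:8](C)=[CH:6]OC(F)(F)F>>CC[C:7]1=[N:1][CH2:2][C@@H:6](OC(F)(F)F)[C:8]1(C)C`, and the trifluoromethyl member is `CC[C:7]#[N+:1][CH2-:2].C[C:8](C)=[CH:6]C(F)(F)F>>CC[C:7]1=[N:1][CH2:2][C@@H:6](C(F)(F)F)[C:8]1(C)C`. One class holds both reactions shown: taken from left to right as drawn, either one is a 1,3-dipolar cycloaddition of a nitrile ylide to an alkene.

The single change between the two structures is the group on C6: a trifluoromethoxy group, attached through its oxygen, in the trifluoromethoxy member, and a trifluoromethyl group, attached through its carbon, in the trifluoromethyl member. On the left-hand side of each member stand two separate molecules. One is common to both members: a chain in which C7, bearing an ethyl group, is triply bonded to N1, and N1 is bonded to the methylene carbon C2, with a formal positive charge on N1 and a formal negative charge on C2. The other is an alkene whose double bond joins C8, bearing two methyl groups, to C6, which bears one hydrogen and the varied group. On the right-hand side of each member stands a single molecule with a five-membered ring of C7, N1, C2, C6 and C8, free of formal charges. Two bonds are present there that the left-hand side lacks: C7-C8 and C2-C6. C8-C6 drops to a single bond, the triple bond at N1 appears as a double bond, and no bond is lost outright. In both members the varied group stands directly on C6, an atom whose bonds change, on the left-hand side at one end of the alkene double bond and on the right-hand side at a ring carbon.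

For both members the reaction energy is taken between the separate, relaxed molecules of the two sides, right-hand side less left-hand side; two reaction energies within 1.0 kcal/mol of each other are too close to call; otherwise the more negative one is named as the lower; the same structures, those optimised in the gas phase, are used in both media; the reaction energies compared are electronic ones, from the single level B3LYP-D3(BJ)/def2-SVP. The trifluoromethoxy member's reaction energy in the gas phase amounts to -70.1 kcal/mol, the trifluoromethyl member's to -72.2 kcal/mol, so that the trifluoromethyl member lies 2.1 kcal/mol lower. In a conductor-like polarizable continuum model of toluene the trifluoromethoxy member shows a reaction energy of -70.2 kcal/mol, the trifluoromethyl member one of -71.7 kcal/mol; the two differ by 1.5 kcal/mol, with the trifluoromethyl member the lower. On paper, the trifluoromethyl member's reaction forwards and the trifluoromethoxy member's backwards add up to an exchange, whose energy is the trifluoromethyl member's reaction energy less the trifluoromethoxy member's. As the medium changes, the trifluoromethoxy member's reaction energy shifts by -0.1 kcal/mol, the trifluoromethyl member's by +0.5 kcal/mol; that takes the difference from -2.1 kcal/mol to -1.5 kcal/mol: a change of 0.6 kcal/mol. In this class, where 328 pairs of 315 reactions are counted, by size, reaction energies shift by 0.3 kcal/mol in the median and differences change by 0.2 kcal/mol; eight in ten differences change by no more than 0.3 kcal/mol; of 225 pairs with a lower member in the gas phase, that member is still the lower in the conductor-like model of toluene in 220, the other one in none, and the call is too close in 5; this pair is one of the pairs counted for the class. Looking ahead to the next pair of this class, carry the difference in the gas phase over unchanged; eight times out of ten the difference in the conductor-like model of toluene lies within 0.3 kcal/mol of that; in 220 of the 225 ranked pairs the lower member stays the same; a difference changes by 0.2 kcal/mol in the median, a reaction energy on its own shifts by 0.3 kcal/mol: more, though not twice as much; the 0.3 kcal/mol reflects how the differences scatter, not how accurate the continuum model is. This pair's own difference changes by 0.6 kcal/mol between the two settings, outside the rule's 0.3 kcal/mol; the trifluoromethyl member stays the lower member, in the gas phase and in the conductor-like model of toluene.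

How often such an estimate holds was counted on some computed cases of the class; for further cases it may hold less often.

With the geometries unchanged, a better level, ωB97M-V/def2-TZVP, gives gas-phase reaction energies of -77.6 kcal/mol for the trifluoromethoxy member and -78.4 kcal/mol for the trifluoromethyl member. By those values the two reaction energies are too close to rank. In toluene, by the same solvent shifts as above, they become -77.7 kcal/mol for the trifluoromethoxy member and -77.9 kcal/mol for the trifluoromethyl member, so there the two reaction energies are too close to rank.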